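`C=C[C:4]#[N+:7][O-:3].COC(=O)[C:9]1=[CH:8]C(=O)C=CC1=O`

Two bonds have to be made here, C4-C9 and O3-C8. C4-C9 forms between the carbon of the nitrile oxide `C=C[C:4]#[N+:7][O-:3]` and the ring carbon of `COC(=O)[C:9]1=[CH:8]C(=O)C=CC1=O` that bears the ester group. O3-C8 forms between the oxygen of the nitrile oxide and the neighbouring ring carbon, the one that carries a hydrogen. As we draw it, no bond breaks. C9-C8 drops to a single bond, and the triple bond C4-N7 drops to a double bond. C4 keeps its vinyl group throughout.

As drawn, from left to right, this step is a 1,3-dipolar cycloaddition of a nitrile oxide to an alkene.

At the saddle point of this step, a carbonyl group conjugated with the reacting C9-C8 double bond is s-cis to that bond, and the reacting atoms form a ring of five atoms. We have that structure and the minima on both sides optimised at B3LYP-D3(BJ)/def2-SVP, and every other level we look at is a single point on those geometries. So let us put three questions on the board. How high does the saddle point stand above the separated molecules at each level? What does going to each of the other levels do to that barrier? And where does the product stand relative to the two reactants?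

What follows is electronic energy at B3LYP-D3(BJ)/def2-SVP in the gas phase wherever nothing else is named, with each barrier counted from the separated molecules.

We begin with the shifts and take the levels one name at a time. Set against B3LYP-D3(BJ)/def2-SVP, B3LYP/6-31G(d)//B3LYP-D3(BJ)/def2-SVP raises the barrier, counted from the separated molecules, by 9.4 kcal/mol, both in electronic energy in the gas phase. Now we write down a different functional: set against B3LYP-D3(BJ)/def2-SVP, M06-2X/6-311+G(d,p)//B3LYP-D3(BJ)/def2-SVP raises the barrier, counted from the separated molecules, by 5.7 kcal/mol, both in electronic energy in the gas phase. Keeping that functional, we swap the basis set: set against B3LYP-D3(BJ)/def2-SVP, M06-2X/6-31G(d)//B3LYP-D3(BJ)/def2-SVP raises the barrier, counted from the separated molecules, by 3.5 kcal/mol, both in electronic energy in the gas phase. A further functional comes next on the board: set against B3LYP-D3(BJ)/def2-SVP, ωB97X-D/6-311+G(d,p)//B3LYP-D3(BJ)/def2-SVP raises the barrier, counted from the separated molecules, by 6.5 kcal/mol, both in electronic energy in the gas phase. With that functional and the remaining basis set, we have this: set against B3LYP-D3(BJ)/def2-SVP, ωB97X-D/def2-TZVP//B3LYP-D3(BJ)/def2-SVP raises the barrier, counted from the separated molecules, by 8.9 kcal/mol, both in electronic energy in the gas phase.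

Now we turn to the barriers themselves, in the same order of names. On the geometries optimised at B3LYP-D3(BJ)/def2-SVP, the saddle point's and those of the minima on both sides, the barrier in electronic energy above the separated molecules in the gas phase comes to 2.4 kcal/mol at B3LYP-D3(BJ)/def2-SVP, 11.8 kcal/mol at B3LYP/6-31G(d), 8.1 kcal/mol at M06-2X/6-311+G(d,p), 5.9 kcal/mol at M06-2X/6-31G(d), 8.9 kcal/mol at ωB97X-D/6-311+G(d,p) and 11.3 kcal/mol at ωB97X-D/def2-TZVP.

That leaves the other end of the step, the product `C=C[C:4]1=[N:7][O:3][C@@H:8]2C(=O)C=CC(=O)[C@:9]12C(=O)OC` with its new C4-C9 and O3-C8 bonds. Where does it stand? For the geometry's own level the calculation gives a -35.2 kcal/mol reaction energy in electronic energy between the separate, relaxed molecules of the two sides at B3LYP-D3(BJ)/def2-SVP in the gas phase. The next name on our list brings a -27.4 kcal/mol reaction energy in electronic energy between the separate, relaxed molecules of the two sides at B3LYP/6-31G(d)//B3LYP-D3(BJ)/def2-SVP in the gas phase. Then we write a -40.8 kcal/mol reaction energy in electronic energy between the separate, relaxed molecules of the two sides at M06-2X/6-311+G(d,p)//B3LYP-D3(BJ)/def2-SVP in the gas phase, and beside it a -43.9 kcal/mol reaction energy in electronic energy between the separate, relaxed molecules of the two sides at M06-2X/6-31G(d)//B3LYP-D3(BJ)/def2-SVP in the gas phase. The final pair on the board is a -38.7 kcal/mol reaction energy in electronic energy between the separate, relaxed molecules of the two sides at ωB97X-D/6-311+G(d,p)//B3LYP-D3(BJ)/def2-SVP in the gas phase and a -36.1 kcal/mol reaction energy in electronic energy between the separate, relaxed molecules of the two sides at ωB97X-D/def2-TZVP//B3LYP-D3(BJ)/def2-SVP in the gas phase. Outside that comparison, ωB97M-V/def2-TZVP, which benchmarks usually find more accurate, gives this step a barrier of 7.2 kcal/mol and a reaction energy of -42.1 kcal/mol on the same geometries.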